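What the forecaster could see was the two structures, the bonds that change, the level and the medium; what it could not see was any calculated number. The reaction as drawn is `C[N+:3](=[CH2:1])[N-:7]C(=O)C(F)(F)F.c1cc(C[C:6]#[CH:9])co1>>C[N:3]1[CH2:1][C:6](Cc2ccoc2)=[CH:9][N:7]1C(=O)C(F)(F)F`. The step drawn here, read from left to right, is a 1,3-dipolar cycloaddition of an azomethine imine to an alkyne. In the drawing, partner A is `[CH2:1]=[N+:3](C)[N-:7]C(=O)C(F)(F)F`, which bears C1, N3 and N7, and partner B is `[CH:9]#[C:6]Cc1ccoc1`, which bears C6 and C9.

N3 carries a methyl group and a formal positive charge, and it is double-bonded to the methylene carbon C1. Its neighbour N7 carries the formal negative charge and a trifluoroacetyl group. In the alkyne, C9 is the terminal carbon and C6 bears the furylmethyl group. Two bonds form, C1-C6 and N7-C9. C1-N3 drops to a single bond and C6-C9 drops to a double bond. The product holds a new five-membered ring with its two nitrogens adjacent.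

The forecaster reasoned that the trifluoroacetyl group would draw density away from N7. The forecaster mistakenly concluded that C1 would be the nucleophilic end of the dipole; in an azomethine imine that end is the terminal nitrogen, N7. The alkyne was thought to be essentially unpolarized. C1-C6 should therefore be the shorter contact at the transition state, and N7-C9 should be the longer one. The forecaster argued that delocalisation of the charge on N7 into the carbonyl would raise the barrier. The stiff triple bond was thought to add to that cost. Against this, the forecaster reasoned that turning a triple bond and a charge-separated dipole into a neutral ring would release much energy. Such a release of energy should give a transition state resembling the reactants, with both forming bonds still long. The forecaster concluded that the transition state would be early. The forecaster inferred a figure for the barrier from these opposing effects.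

The path runs in one stage. The optimised saddle point has a C1-C6 distance of 2.18 Å at the transition state. The forecast of 2.20 Å for C1-C6 proved 0.02 Å too long, which counts as a hit. For the other forming bond the same structure shows an N7-C9 distance of 2.31 Å. The forecast of 2.35 Å for N7-C9 proved 0.04 Å too long, which counts as a hit. The ring in the product has a C1-C6 distance of 1.51 Å at the product end of the path and an N7-C9 distance of 1.41 Å.

For the bonds themselves, by bond order is meant the Wiberg bond order in the IAO basis, by charge the IAO charge, at B3LYP-D3(BJ)/def2-SVP. The saddle point carries a C1-C6 bond order of 0.33 at the transition state and an N7-C9 bond order of 0.25. The same structure carries a C1-N3 bond order of 1.42 and a C6-C9 bond order of 2.52. C1-C6 has covered 32% of the way to its product bond order, and N7-C9 has covered 23% of the way to its product bond order. On average the two forming bonds stand at 28% of their change in bond order. The blind forecast that the transition state would be early holds: the saddle point is early.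

Between the frontier orbitals of the two partners, the gap from the HOMO of partner A to the LUMO of partner B at B3LYP-D3(BJ)/def2-SVP, 6.9 eV, is larger than the gap from the HOMO of partner B to the LUMO of partner A at B3LYP-D3(BJ)/def2-SVP, 4.0 eV.

For the energetics, unless something else is named, an energy here is an electronic energy with zero-point energy at ωB97M-V/def2-TZVP on geometries from B3LYP-D3(BJ)/def2-SVP in the gas phase and a barrier is counted from the separated molecules. The step as drawn has a reaction energy of -55.7 kcal/mol at ωB97M-V/def2-TZVP//B3LYP-D3(BJ)/def2-SVP in the gas phase, in electronic energy with zero-point energy, between the separate, relaxed molecules of the two sides. For the climb to the saddle point, on the geometries optimised at B3LYP-D3(BJ)/def2-SVP, the saddle point's and those of the minima on both sides, the barrier in electronic energy with zero-point energy above the separated molecules in the gas phase comes to 6.2 kcal/mol at B3LYP-D3(BJ)/def2-SVP, 13.4 kcal/mol at M06-2X/def2-TZVP, 5.3 kcal/mol at PBE0-D3(BJ)/def2-SVP, 9.3 kcal/mol at ωB97X-D/def2-SVP and 12.4 kcal/mol at ωB97M-V/def2-TZVP. The blind forecast of 17.0 kcal/mol for the barrier in electronic energy with zero-point energy above the separated molecules at ωB97M-V/def2-TZVP//B3LYP-D3(BJ)/def2-SVP in the gas phase proved 4.6 kcal/mol too high.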